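Start with the bonds in `C[C:2]([CH:5]=[CH2:6])=[CH2:8].c1cc(C[CH:9]=[O:4])ccn1>>C[C:2]1=[CH:5][CH2:6][O:4][C@@H:9](Cc2ccncc2)[CH2:8]1`: C8-C9 has to form, and C6-O4 has to form. What happens to the bonds already there? C9-O4 drops to a single bond, C8-C2 drops to a single bond, C5-C6 drops to a single bond, and C2-C5 rises to a double bond. Read the left side with me. The diene carries C8, C2, C5 and C6 in a row, with a methyl group on C2. Its partner brings the double bond between C9 and O4, and C9 is tied through a methylene link to the pyridine ring. Now walk round the right side: C2, C5, C6, O4, C9, C8 and back to C2, so the product holds a six-membered ring. As drawn, from left to right, this step is a hetero-Diels-Alder reaction of a diene with a heterodienophile.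

The saddle point and the minima on both sides were optimised at B3LYP-D3(BJ)/def2-SVP in the gas phase. At the saddle point the reacting atoms form a ring of six atoms, and the shape is exo. Every other level you meet here is a single point on those geometries. So two questions are open for you. What does going to another level do to the barrier? And how high is the barrier at each level?

Unless something else is named, barriers are counted from the separated molecules and given in electronic energy, in the gas phase, at B3LYP-D3(BJ)/def2-SVP.

Begin with the level that shares its basis set with the geometry's own. Here, set against B3LYP-D3(BJ)/def2-SVP, B3LYP/def2-SVP//B3LYP-D3(BJ)/def2-SVP raises the barrier, counted from the separated molecules, by 9.0 kcal/mol; both barriers are in electronic energy in the gas phase. Now take a level with another functional and another basis set: set against B3LYP-D3(BJ)/def2-SVP, M06-2X/6-31G(d)//B3LYP-D3(BJ)/def2-SVP raises the barrier, counted from the separated molecules, by 2.5 kcal/mol; both barriers are in electronic energy in the gas phase. The remaining level has a functional and a basis set of its own as well, and set against B3LYP-D3(BJ)/def2-SVP, PBE0-D3(BJ)/def2-TZVP//B3LYP-D3(BJ)/def2-SVP moves the barrier, counted from the separated molecules, by 0.9 kcal/mol: the two values count as about the same; both barriers are in electronic energy in the gas phase.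

What are the barriers themselves? Your reference point is a 17.5 kcal/mol barrier at B3LYP-D3(BJ)/def2-SVP in the gas phase, in electronic energy, above the separated molecules. In the same order as before, the calculation next has a 26.5 kcal/mol barrier at B3LYP/def2-SVP//B3LYP-D3(BJ)/def2-SVP in the gas phase, in electronic energy, above the separated molecules. After that stands a 20.0 kcal/mol barrier at M06-2X/6-31G(d)//B3LYP-D3(BJ)/def2-SVP in the gas phase, in electronic energy, above the separated molecules. The list closes with an 18.4 kcal/mol barrier at PBE0-D3(BJ)/def2-TZVP//B3LYP-D3(BJ)/def2-SVP in the gas phase, in electronic energy, above the separated molecules.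

And the two ends of the step, how do they compare? Write down a -29.8 kcal/mol reaction energy at B3LYP-D3(BJ)/def2-SVP in the gas phase, in electronic energy, between the separate, relaxed molecules of the two sides as your reference. Beside it you can place a -23.1 kcal/mol reaction energy at B3LYP/def2-SVP//B3LYP-D3(BJ)/def2-SVP in the gas phase, in electronic energy, between the separate, relaxed molecules of the two sides. Next comes a -35.7 kcal/mol reaction energy at M06-2X/6-31G(d)//B3LYP-D3(BJ)/def2-SVP in the gas phase, in electronic energy, between the separate, relaxed molecules of the two sides. Your list ends with a -32.9 kcal/mol reaction energy at PBE0-D3(BJ)/def2-TZVP//B3LYP-D3(BJ)/def2-SVP in the gas phase, in electronic energy, between the separate, relaxed molecules of the two sides.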